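The question: in the reaction `FC(F)(F)c1cccc(-c2ccc[c:2]([N:9]=[N+:1]=[N-:5])[n:4]2)c1>>FC(F)(F)c1cccc(-c2ccc[c:2]3[n:9][n:1][n:5][n:4]23)c1`, which bonds change, and how high is the barrier of the step?

The azide group sits on C2, a carbon of the six-membered ring, and the ring nitrogen N4 is bonded directly to C2. The other ring carbon bonded to N4 carries a phenyl ring, and that phenyl ring bears a trifluoromethyl group meta to the link between the two rings. The azide chain runs from C2 through N9 and N1 to N5, with a formal plus charge on N1 and a formal minus charge on N5. N4 bears neither a hydrogen nor a group beyond its two ring bonds, so it keeps a lone pair that can make a new bond. N5 stands at the open end of the chain. C2 and N4 are neighbours, so a bond between N5 and N4 closes a ring of five atoms: C2, N9, N1, N5 and N4. The product has exactly this ring, made of one carbon and four nitrogens, fused to the six-membered ring and sharing C2 and N4 with it.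

The new bond N4-N5 forms, and it is the one bond that forms; none breaks. All three azide nitrogens stay in the product, so reactant and product are isomers. C2-N9, a single bond as drawn in the reactant, gains double-bond character in the product. N1-N5, the outer bond of the chain, changes too, as does N9-N1: both go from double to aromatic as drawn. The formal charges on N1 and N5 are gone from the product as drawn. The phenyl ring and the trifluoromethyl group bear none of the changing bonds, and they stay where they are on the six-membered ring.

No structure was relaxed in a solvent: each number there rests on single points at the gas-phase geometries and is set against the gas phase; energies are electronic, at B3LYP-D3(BJ)/def2-SVP, the barrier counted from the minimum at the reactant end of the path; 0.5 kcal/mol or less counts as about the same. For this ring closure the calculation finds a barrier of 21.0 kcal/mol in the gas phase. In acetonitrile the conductor-like model lowers the barrier by 1.3 kcal/mol and SMD lowers it by 2.1 kcal/mol. In toluene the conductor-like model lowers the barrier by 0.6 kcal/mol and SMD lowers it by 1.2 kcal/mol. Of the two solvents in the conductor-like model, acetonitrile gives the lower barrier, by 0.7 kcal/mol. Charges are IAO charges. The labelled atoms are the ring carbon C2, the ring nitrogen N4 and the azide nitrogens N9, N1 and N5, and the bonds that change at them are N4-N5, C2-N9, N9-N1 and N1-N5. Signs aside, the labelled atoms bear 0.36 e less charge at the transition state than at the reactant end of the path. In every 100 steps computed alike whose labelled atoms bear over 0.10 e less charge, signs aside, at the transition state, acetonitrile in the conductor-like model lowers the barrier in 31, raises it in 34 and leaves it about the same in 35: this step belongs to the 31 with the lower barrier; in SMD acetonitrile lowers this step's barrier.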